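Bonds to make and break in `O=[N+]([O-])c1ccc(-c2ccc(-[c:7]3[o:2][c:1](=O)[s:8][n:6]3)s2)cc1>>O=[C:1]=[O:2].O=[N+]([O-])c1ccc(-c2ccc([C:7]#[N+:6][S-:8])s2)cc1`: nothing new between a fresh pair of atoms, and two to break, C7-O2 and S8-C1. The left side is one molecule, a five-membered heterocycle with a carbonyl group, carrying a thiophene ring and, beyond that, a nitrophenyl group. The right side is two molecules, carbon dioxide and a chain-shaped molecule that keeps the thiophene and the nitrophenyl group. As drawn, from left to right, this step is a loss of carbon dioxide from a 1,3,4-oxathiazol-2-one to a nitrile sulfide.

The heterocycle runs through C1, O2, C7, N6 and S8. C1 is the carbonyl carbon, bonded in the ring to O2 and S8, with its other oxygen outside the ring. C7 is the ring carbon between O2 and N6, drawn with a double bond to N6. Cutting C7-O2 and S8-C1 splits the ring into two fragments: C1 with both its oxygens, and the chain of C7, N6 and S8. In the carbon dioxide, C1-O2 rises to a double bond, beside the carbonyl bond that C1 already had. In the nitrile sulfide, C7-N6 is drawn as a triple bond, with a formal positive charge on N6 and a formal negative charge on S8, which is now the end atom of the chain. The heterocycle shows neither charge on the left. The thiophene is joined to C7 through a carbon next to its sulfur. The other carbon next to that sulfur carries the benzene ring, with the nitro group para to that link.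

In this class one molecule becomes two; both reaction energies are differences between the separate, relaxed molecules of the two sides, product side less reactant side; geometries, harmonic frequencies and energies are all computed at B3LYP-D3(BJ)/def2-SVP in the gas phase; each species counts as an ideal gas at 1 atm, 298.15 K. A correction of -14.1 kcal/mol leads from this step's reaction energy of 13.3 kcal/mol in electronic energy to -0.8 kcal/mol in free energy. -12.8 kcal/mol is the entropy term by itself: splitting one molecule into two trades vibration for translation and rotation; zero-point energy and thermal enthalpy make up the other -1.3 kcal/mol of the correction. Over all 8,144 computed steps in which one molecule becomes two, whatever their class, none larger than 24 non-hydrogen atoms, the middle one of the corrections is -15.1 kcal/mol; four in five stay between -17.1 kcal/mol and -13.3 kcal/mol; for a step whose class is not counted, that gives: electronic reaction energy less 15.1 kcal/mol, margin 2.0 kcal/mol. The margin is too narrow for some kinds of splitting, though, which take off about 18 kcal/mol. Counting this class alone, 261 steps give a median correction of -14.0 kcal/mol, four in five between -14.4 kcal/mol and -13.8 kcal/mol; the step told here stands inside that range. The reaction energy in free energy of a further step of this class is estimated by its electronic reaction energy less 14.0 kcal/mol, the margin being 0.4 kcal/mol (how far that range reaches from its median); the margins told here describe the correction's spread, not the reaction energy's accuracy. For this step the coarser estimate is -1.8 kcal/mol, the computed value -0.8 kcal/mol: 1.0 kcal/mol away, inside the coarser rule's margin of 2.0 kcal/mol. By the class's median, 13.3 kcal/mol less 14.0 kcal/mol, the estimate for this step is -0.7 kcal/mol: a gap of 0.1 kcal/mol to the computed -0.8 kcal/mol, inside the class's margin of 0.4 kcal/mol; on this step the class's rule is the closer of the two. On the same geometries the more reliable ωB97M-V/def2-TZVP gives this step an electronic reaction energy of +22.6 kcal/mol. In free energy that makes +8.5 kcal/mol, which is uphill, not downhill.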